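`[BH3-:6][NH3+:4].COC[C:5](c1ccncc1)=[O:7]`

One change, and only one: the group on C5 is 4-pyridyl in one member and isopropyl in the other. I write out the 4-pyridyl reaction: `[BH3-:6][NH3+:4].COC[C:5](c1ccncc1)=[O:7]>>[BH2:6][NH2:4].COC[C@@H:5](c1ccncc1)[OH:7]`. Then the isopropyl reaction: `[BH3-:6][NH3+:4].COC[C:5](C(C)C)=[O:7]>>[BH2:6][NH2:4].COC[C@@H:5](C(C)C)[OH:7]`. The partner `[BH3-:6][NH3+:4]` is common to both. I read the drawing. H6 moves from B6 to C5. H4 moves from N4 to O7. Two bonds form, H6-C5 and H4-O7. Two break, B6-H6 and H4-N4. C5-O7 drops to a single bond. C5 gains a bond to the former H6. The varied group sits directly on that reacting atom.

Two questions are open now. What does the swap do to the barrier? What does it do to the bonds at the transition state?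

I take the barrier now, and I need a convention for it. Unless something else is named, an energy here is an electronic energy at ωB97M-V/def2-TZVP on geometries from B3LYP-D3(BJ)/def2-SVP in the gas phase, and a barrier is counted from the separated molecules. On to the swap itself: from the 4-pyridyl member to the isopropyl member the barrier in electronic energy above the separated molecules at ωB97M-V/def2-TZVP//B3LYP-D3(BJ)/def2-SVP in the gas phase goes down by 1.1 kcal/mol, from 5.4 kcal/mol to 4.3 kcal/mol.

Now the transition states, one bond at a time. The bond orders are of Wiberg's kind, in the IAO basis, at B3LYP-D3(BJ)/def2-SVP. I start at C5, the atom that carries the group. H6 sits between C5 and B6, and I look at that pair. B6-H6 and H6-C5 are about equally far along at the transition state of the 4-pyridyl member. I check the pair in the other member: at the transition state of the isopropyl member, B6-H6 and H6-C5 are about equally far along.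

Next I take H4, on its way from N4 to O7. H4-O7 and H4-N4 are about equally far along at the transition state of the 4-pyridyl member. The isopropyl partner gets the identical question. H4-O7 and H4-N4 are about equally far along at the transition state of the isopropyl member.

How do the two moving hydrogens stand against each other? I compare the bonds they leave. At the transition state of the 4-pyridyl member, B6-H6 is further along than H4-N4. The other member comes next: B6-H6 is further along than H4-N4 at the transition state of the isopropyl member. For the 4-pyridyl member I also set B6-H6 against the new bond to O7. B6-H6 is further along than H4-O7 at the transition state of the 4-pyridyl member.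

Now I put the two saddle points side by side, distance by distance and share by share. The two members are about the same in the H4-O7 distance, the H6-C5 distance, the H4-N4 distance, the B6-H6 distance, the share of its change in bond order that H4-O7 has made, the share of its change in bond order that H6-C5 has made, the share of its change in bond order that H4-N4 has made and the share of its change in bond order that B6-H6 has made, all at the transition state. Where on the path do they stand? The transition state is early in both members.

Where does the step end? On one side it gives `COC[C@H](O)c1ccncc1`, on the other `COC[C@H](O)C(C)C`, and both give `BN`. The reaction energy in electronic energy between the separate, relaxed molecules of the two sides at ωB97M-V/def2-TZVP//B3LYP-D3(BJ)/def2-SVP in the gas phase for the 4-pyridyl member, -24.8 kcal/mol, is lower than that for the isopropyl member, -22.5 kcal/mol.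

I return to the barrier once more, with the energies from the geometry's own method. The barrier in electronic energy above the separated molecules at B3LYP-D3(BJ)/def2-SVP in the gas phase for the 4-pyridyl member, 0.1 kcal/mol, is higher than that for the isopropyl member, -1.2 kcal/mol.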